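`C[Si:7](C)(C)[C@H:1]1[CH:8]=[CH:3][CH:2]=[C:9]1[N+](=O)[O-]`

Start with the groups, everyone. Two neighbouring ring carbons carry all the substitution you can see: C1 bears a trimethylsilyl group and one hydrogen, and C9, bonded directly to C1, bears a nitro group and no hydrogen. Here is the reaction as drawn, with its labels: `C[Si:7](C)(C)[C@H:1]1[CH:8]=[CH:3][CH:2]=[C:9]1[N+](=O)[O-]>>C[Si:7](C)(C)[C@@:9]1([N+](=O)[O-])[CH:1]=[CH:8][CH:3]=[CH:2]1`. The step drawn here, read from left to right, is a [1,5]-sigmatropic shift of a silyl group around a cyclopentadiene ring.

What exactly is the reactant? You have a ring of five carbon atoms: C1, C8, C3, C2 and C9. Which of them is saturated? C1 is: it holds Si7, its hydrogen, C8 and C9, and it is a stereocentre as drawn. The other four ring atoms form the diene, with C3-C8 and C9-C2 as its double bonds and C2-C3 as the single bond between them. Each of C8, C3 and C2 carries one hydrogen. Si7 holds three methyl groups, and these stay on it throughout.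

Now, which bonds change? At the silicon, Si7-C1 breaks and Si7-C9 forms, in the same step. And in the ring? C1-C8 rises to a double bond, and C2-C3 rises to a double bond. C3-C8 drops to a single bond, and C9-C2 drops to a single bond. What is new in the product? C9 is now the saturated ring carbon, bearing the trimethylsilyl group and the nitro group on the same atom, and C1 is a doubly bonded ring carbon that keeps its hydrogen.

Electronic energies in the gas phase, barriers from the reactant at its lowest located minimum; both levels on geometries from B3LYP-D3(BJ)/def2-SVP. This step's barrier is 13.1 kcal/mol at M06-2X/def2-TZVP and 14.2 kcal/mol at ωB97M-V/def2-TZVP: it moves by +1.1 kcal/mol. The 212 steps of its class computed alike show +1.0 kcal/mol in the median for that change, eight of ten between +0.7 kcal/mol and +1.1 kcal/mol: this step lies at the upper edge of that span. What to allow for on a next step of this class computed alike: 0.3 kcal/mol around the barrier at M06-2X/def2-TZVP with the class's median added, as in eight of ten or more of these steps. This step's own sum, 14.1 kcal/mol, misses its barrier at ωB97M-V/def2-TZVP by 0.1 kcal/mol: within the allowance.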